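`CC(C)O[C@@H]1C[C@H:6]2[CH:9]=[N:5][C@:7]1(C)[N:1]=[N:8]2`

Look at the bonds you have to break: C7-N1 and N8-C6. No bond forms as drawn. What else changes? C7-N5 rises to a double bond, C6-C9 rises to a double bond, and C9-N5 drops to a single bond, while N1 and N8 leave as `[N:8]#[N:1]`, the triple-bonded nitrogen molecule.

Now read the reactant `CC(C)O[C@@H]1C[C@H:6]2[CH:9]=[N:5][C@:7]1(C)[N:1]=[N:8]2` with me. Its six-membered ring runs from C7 through N5, C9 and C6 to a methylene carbon, on to the carbon that bears the isopropoxy group, and back to C7. C7 also carries a methyl group. N1 and N8 bridge C7 and C6. Take that bridge away and you have the product `CC1=NC=CC[C@H]1OC(C)C`, a six-membered ring with two double bonds, plus the nitrogen molecule.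

Where do the energies come from? The saddle point of this step and the minima on both sides were optimised at B3LYP-D3(BJ)/def2-SVP, and each other level you meet here is a single point on those geometries. Two questions are open. How high is the barrier, and how far does that number differ from level to level? And what is the reaction energy at each level?

One convention comes in now: what follows is electronic energy at B3LYP-D3(BJ)/def2-SVP in the gas phase wherever nothing else is named, with each barrier counted from the reactant at its lowest located minimum. On these structures the calculation finds a 6.5 kcal/mol barrier in electronic energy above the reactant at its lowest located minimum at B3LYP-D3(BJ)/def2-SVP in the gas phase. The step as a whole comes with a -32.2 kcal/mol reaction energy in electronic energy between the separate, relaxed molecules of the two sides at B3LYP-D3(BJ)/def2-SVP in the gas phase.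

Next, take the second level. What does the saddle point cost there? The single points give an 8.6 kcal/mol barrier in electronic energy above the reactant at its lowest located minimum at M06-2X/def2-TZVP//B3LYP-D3(BJ)/def2-SVP in the gas phase. Going from B3LYP-D3(BJ)/def2-SVP to M06-2X/def2-TZVP//B3LYP-D3(BJ)/def2-SVP, in electronic energy in the gas phase, raises the barrier, counted from the reactant at its lowest located minimum, by 2.1 kcal/mol. For the whole step you get a -36.9 kcal/mol reaction energy in electronic energy between the separate, relaxed molecules of the two sides at M06-2X/def2-TZVP//B3LYP-D3(BJ)/def2-SVP in the gas phase.

Now the third level. What is the figure for the saddle point this time? The single points return a 10.0 kcal/mol barrier in electronic energy above the reactant at its lowest located minimum at ωB97M-V/def2-TZVP//B3LYP-D3(BJ)/def2-SVP in the gas phase. Going from B3LYP-D3(BJ)/def2-SVP to ωB97M-V/def2-TZVP//B3LYP-D3(BJ)/def2-SVP, in electronic energy in the gas phase, raises the barrier, counted from the reactant at its lowest located minimum, by 3.5 kcal/mol. The step as a whole comes out with a -34.9 kcal/mol reaction energy in electronic energy between the separate, relaxed molecules of the two sides at ωB97M-V/def2-TZVP//B3LYP-D3(BJ)/def2-SVP in the gas phase.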